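`C[CH2:8][C@H:7](CC=O)[N+:2](C)(C)[O-:4]`

Start from the drawing. C7 carries N2, and N2 has a positive formal charge, two methyl groups and O4, which bears the negative formal charge. C7 also holds a methylene group that leads on to an aldehyde group. Its neighbour C8 carries a methyl group and H8. The step as drawn:

`C[CH2:8][C@H:7](CC=O)[N+:2](C)(C)[O-:4]>>C/[CH:8]=[CH:7]/CC=O.C[N:2](C)[OH:4]`

The step drawn here, read from left to right, is a Cope elimination.

Reading across the arrow: C8-H8 breaks, C7-N2 breaks and H8-O4 forms, while C8-C7 rises to a double bond. Two bonds break and one new bond forms, so two molecules leave the step, `C/C=C/CC=O` and `CN(C)O`.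

The saddle point and the minima on both sides were optimised at B3LYP-D3(BJ)/def2-SVP in the gas phase. Every other level in these notes is a single point on those structures. Questions to keep open: how high is the barrier at the geometry's own level, what does each other level give on those structures, and by how much does each differ from the geometry's own level? And what sign does the reaction energy take at each level?

Here the level is B3LYP-D3(BJ)/def2-SVP in the gas phase, energies are told in electronic energy and a barrier is measured from the reactant at its lowest located minimum, save where something else is named.

The geometry's own level has a barrier that comes to 20.6 kcal/mol in electronic energy above the reactant at its lowest located minimum at B3LYP-D3(BJ)/def2-SVP in the gas phase. Leaving the dispersion term out gives a barrier that comes to 18.6 kcal/mol in electronic energy above the reactant at its lowest located minimum at B3LYP/def2-SVP//B3LYP-D3(BJ)/def2-SVP in the gas phase. Keeping the dispersion term and changing the basis set gives a barrier that comes to 23.9 kcal/mol in electronic energy above the reactant at its lowest located minimum at B3LYP-D3(BJ)/6-31G(d)//B3LYP-D3(BJ)/def2-SVP in the gas phase. Changing the basis set once again gives a barrier that comes to 21.9 kcal/mol in electronic energy above the reactant at its lowest located minimum at B3LYP-D3(BJ)/def2-TZVP//B3LYP-D3(BJ)/def2-SVP in the gas phase. Changing the functional on that basis set gives a barrier that comes to 23.7 kcal/mol in electronic energy above the reactant at its lowest located minimum at PBE0-D3(BJ)/def2-TZVP//B3LYP-D3(BJ)/def2-SVP in the gas phase. The remaining level gives a barrier that comes to 29.4 kcal/mol in electronic energy above the reactant at its lowest located minimum at M06-2X/6-311+G(d,p)//B3LYP-D3(BJ)/def2-SVP in the gas phase.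

Now the two sides of the arrow, in the same order of levels. The geometry's own level has a reaction energy of 6.5 kcal/mol in electronic energy between the separate, relaxed molecules of the two sides at B3LYP-D3(BJ)/def2-SVP in the gas phase. Leaving the dispersion term out gives a reaction energy of -3.4 kcal/mol in electronic energy between the separate, relaxed molecules of the two sides at B3LYP/def2-SVP//B3LYP-D3(BJ)/def2-SVP in the gas phase. The first change of basis set gives a reaction energy of 9.8 kcal/mol in electronic energy between the separate, relaxed molecules of the two sides at B3LYP-D3(BJ)/6-31G(d)//B3LYP-D3(BJ)/def2-SVP in the gas phase. The second change of basis set gives a reaction energy of 2.8 kcal/mol in electronic energy between the separate, relaxed molecules of the two sides at B3LYP-D3(BJ)/def2-TZVP//B3LYP-D3(BJ)/def2-SVP in the gas phase. Changing the functional on that basis set gives a reaction energy of 7.3 kcal/mol in electronic energy between the separate, relaxed molecules of the two sides at PBE0-D3(BJ)/def2-TZVP//B3LYP-D3(BJ)/def2-SVP in the gas phase. The remaining level gives a reaction energy of 6.5 kcal/mol in electronic energy between the separate, relaxed molecules of the two sides at M06-2X/6-311+G(d,p)//B3LYP-D3(BJ)/def2-SVP in the gas phase.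

Back to the barrier, this time as shifts, and the dispersion term comes up again here. At B3LYP-D3(BJ)/def2-SVP, in electronic energy, the D3(BJ) dispersion term raises the barrier, counted from the reactant at its lowest located minimum, by 2.0 kcal/mol. For the first change of basis set, with B3LYP-D3(BJ)/def2-SVP as the reference, B3LYP-D3(BJ)/6-31G(d)//B3LYP-D3(BJ)/def2-SVP gives a barrier, counted from the reactant at its lowest located minimum, that is 3.3 kcal/mol higher, in electronic energy in the gas phase. For the second change of basis set, with B3LYP-D3(BJ)/def2-SVP as the reference, B3LYP-D3(BJ)/def2-TZVP//B3LYP-D3(BJ)/def2-SVP gives a barrier, counted from the reactant at its lowest located minimum, that is 1.3 kcal/mol higher, in electronic energy in the gas phase. On to the change of functional, where with B3LYP-D3(BJ)/def2-SVP as the reference, PBE0-D3(BJ)/def2-TZVP//B3LYP-D3(BJ)/def2-SVP gives a barrier, counted from the reactant at its lowest located minimum, that is 3.1 kcal/mol higher, in electronic energy in the gas phase. For the remaining level, with B3LYP-D3(BJ)/def2-SVP as the reference, M06-2X/6-311+G(d,p)//B3LYP-D3(BJ)/def2-SVP gives a barrier, counted from the reactant at its lowest located minimum, that is 8.8 kcal/mol higher, in electronic energy in the gas phase.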